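Two bonds have to form in `COC/[CH:5]=[CH:9]/[CH:7]=[CH2:4].C[C:3]([N+](=O)[O-])=[CH2:1]>>COC[C@@H:5]1[CH:9]=[CH:7][CH2:4][CH2:1][C@:3]1(C)[N+](=O)[O-]`: C4-C1 and C5-C3. No bond is drawn as breaking outright. The step drawn here, read from left to right, is a Diels-Alder reaction. I read across the drawing and commit to the rest. C1-C3 drops to a single bond. C9-C5 drops to a single bond. C4-C7 drops to a single bond. C7-C9 rises to a double bond. C5 carries the methoxymethyl group, and C3 carries a methyl group and the nitro group. In the product, C5 and C3 are neighbours in a ring of six carbon atoms.

Now the geometry. The saddle point and the minima on both sides were optimised at B3LYP-D3(BJ)/def2-SVP. At the saddle point the reacting atoms form a ring of six atoms, and the shape is endo, with the nitro group as the reference. Two questions are open. How high is the barrier on these structures? How far does that number differ when I run other levels as single points on them?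

The setting, unless another is named: electronic energy, B3LYP-D3(BJ)/def2-SVP, the gas phase, with a barrier measured from the separated molecules. The calculation gives a barrier that comes to 5.9 kcal/mol above the separated molecules, in electronic energy at B3LYP-D3(BJ)/def2-SVP in the gas phase. For the step as a whole, I write down a -47.4 kcal/mol reaction energy between the separate, relaxed molecules of the two sides, in electronic energy at B3LYP-D3(BJ)/def2-SVP in the gas phase.

I start with a change of basis set alone, which brings me to B3LYP-D3(BJ)/6-31G(d). On the same geometries I get a barrier that comes to 5.3 kcal/mol above the separated molecules, in electronic energy at B3LYP-D3(BJ)/6-31G(d)//B3LYP-D3(BJ)/def2-SVP in the gas phase. Beside it I note a -46.6 kcal/mol reaction energy between the separate, relaxed molecules of the two sides, in electronic energy at B3LYP-D3(BJ)/6-31G(d)//B3LYP-D3(BJ)/def2-SVP in the gas phase. I compare it with the geometry's own level: in electronic energy in the gas phase, the change from B3LYP-D3(BJ)/def2-SVP to B3LYP-D3(BJ)/6-31G(d)//B3LYP-D3(BJ)/def2-SVP moves the barrier, counted from the separated molecules, by 0.6 kcal/mol: the two values count as about the same.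

My next stop is PBE0-D3(BJ)/def2-TZVP. Here I get a barrier that comes to 9.1 kcal/mol above the separated molecules, in electronic energy at PBE0-D3(BJ)/def2-TZVP//B3LYP-D3(BJ)/def2-SVP in the gas phase. The step comes with a -48.8 kcal/mol reaction energy between the separate, relaxed molecules of the two sides, in electronic energy at PBE0-D3(BJ)/def2-TZVP//B3LYP-D3(BJ)/def2-SVP in the gas phase. Against the starting level, in electronic energy in the gas phase, the change from B3LYP-D3(BJ)/def2-SVP to PBE0-D3(BJ)/def2-TZVP//B3LYP-D3(BJ)/def2-SVP raises the barrier, counted from the separated molecules, by 3.2 kcal/mol.

I move on to M06-2X/6-311+G(d,p). On those geometries I read a barrier that comes to 11.0 kcal/mol above the separated molecules, in electronic energy at M06-2X/6-311+G(d,p)//B3LYP-D3(BJ)/def2-SVP in the gas phase. I write beside it a -49.6 kcal/mol reaction energy between the separate, relaxed molecules of the two sides, in electronic energy at M06-2X/6-311+G(d,p)//B3LYP-D3(BJ)/def2-SVP in the gas phase. Once more I set it against the starting level: in electronic energy in the gas phase, the change from B3LYP-D3(BJ)/def2-SVP to M06-2X/6-311+G(d,p)//B3LYP-D3(BJ)/def2-SVP raises the barrier, counted from the separated molecules, by 5.1 kcal/mol.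

One level remains, ωB97M-V/def2-TZVP. On those geometries I find a barrier that comes to 15.0 kcal/mol above the separated molecules, in electronic energy at ωB97M-V/def2-TZVP//B3LYP-D3(BJ)/def2-SVP in the gas phase. The step carries a -48.4 kcal/mol reaction energy between the separate, relaxed molecules of the two sides, in electronic energy at ωB97M-V/def2-TZVP//B3LYP-D3(BJ)/def2-SVP in the gas phase. I close the list with the last comparison: in electronic energy in the gas phase, the change from B3LYP-D3(BJ)/def2-SVP to ωB97M-V/def2-TZVP//B3LYP-D3(BJ)/def2-SVP raises the barrier, counted from the separated molecules, by 9.1 kcal/mol.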